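`CS(=O)(=O)[C:8]([CH:6]=[CH2:4])=[CH2:3].N#C/[CH:9]=[CH:2]\C#N`

Notes to self on the bonds of this step. C4-C9 forms and C3-C2 forms; these are the two new bonds. Inside the diene, C4-C6 drops to a single bond and C8-C3 drops to a single bond, while C6-C8 rises to a double bond. In the other partner, C9-C2 drops to a single bond.

The diene is `[CH2:4]=[CH:6][C:8](=[CH2:3])S(C)(=O)=O`, with the methylsulfonyl group on C8, an inner carbon of the four-carbon chain C4, C6, C8, C3. The partner is `N#C/[CH:9]=[CH:2]\C#N`, with one cyano group on C9 and one on C2, drawn cis across the double bond. The whole step with labels: `CS(=O)(=O)[C:8]([CH:6]=[CH2:4])=[CH2:3].N#C/[CH:9]=[CH:2]\C#N>>CS(=O)(=O)[C:8]1=[CH:6][CH2:4][C@@H:9](C#N)[C@@H:2](C#N)[CH2:3]1`. The product `CS(=O)(=O)C1=CC[C@@H](C#N)[C@@H](C#N)C1` is a cyclohexene that keeps the sulfonyl group on the ring double bond and carries the two cyano groups on neighbouring ring carbons.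

At the saddle point the reacting atoms form a ring of six atoms, and the approach is exo.

Bookkeeping for the energies: the level is B3LYP-D3(BJ)/def2-SVP in the gas phase and the energies are given in electronic energy, unless something else is named; a barrier is counted from the separated molecules. The saddle point and the minima on both sides were optimised there, and every other level named below is a single point on those geometries.

Questions to keep open while reading on. How high is the barrier at the geometry's own level? What do the other three levels give for the same saddle point? Which way, and by how much, does each of them differ from the geometry's own level?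

Barriers come ahead of everything else: on the geometries optimised at B3LYP-D3(BJ)/def2-SVP, the saddle point's and those of the minima on both sides, the barrier in electronic energy above the separated molecules in the gas phase comes to 9.2 kcal/mol at B3LYP-D3(BJ)/def2-SVP, 13.0 kcal/mol at M06-2X/6-311+G(d,p), 11.8 kcal/mol at M06-2X/6-31G(d) and 7.2 kcal/mol at PBE0-D3(BJ)/def2-SVP.

Reaction energies next, in the same order of levels. At the geometry's own level the step has a reaction energy of -47.7 kcal/mol in electronic energy between the separate, relaxed molecules of the two sides at B3LYP-D3(BJ)/def2-SVP in the gas phase. Next in the order stands a reaction energy of -51.7 kcal/mol in electronic energy between the separate, relaxed molecules of the two sides at M06-2X/6-311+G(d,p)//B3LYP-D3(BJ)/def2-SVP in the gas phase. The single point after that comes out with a reaction energy of -54.3 kcal/mol in electronic energy between the separate, relaxed molecules of the two sides at M06-2X/6-31G(d)//B3LYP-D3(BJ)/def2-SVP in the gas phase. The remaining single point yields a reaction energy of -58.7 kcal/mol in electronic energy between the separate, relaxed molecules of the two sides at PBE0-D3(BJ)/def2-SVP//B3LYP-D3(BJ)/def2-SVP in the gas phase.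

Now the shifts of the barrier, again level by level. Set against B3LYP-D3(BJ)/def2-SVP, M06-2X/6-311+G(d,p)//B3LYP-D3(BJ)/def2-SVP raises the barrier, counted from the separated molecules, by 3.8 kcal/mol, both in electronic energy in the gas phase. Set against B3LYP-D3(BJ)/def2-SVP, M06-2X/6-31G(d)//B3LYP-D3(BJ)/def2-SVP raises the barrier, counted from the separated molecules, by 2.6 kcal/mol, both in electronic energy in the gas phase. Set against B3LYP-D3(BJ)/def2-SVP, PBE0-D3(BJ)/def2-SVP//B3LYP-D3(BJ)/def2-SVP lowers the barrier, counted from the separated molecules, by 2.0 kcal/mol, both in electronic energy in the gas phase.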